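Question: in `FC(F)(F)/[CH:5]=[CH:8]/[CH:7]=[CH2:1].O=C1C=CC(=O)[CH:4]=[C:3]1Cl>>O=C1C=CC(=O)[C@@H:4]2[C@@H:5](C(F)(F)F)[CH:8]=[CH:7][CH2:1][C@:3]12Cl`, how far does the barrier differ from level to level when every level is applied to the same optimised structures?

Two bonds have to be made: C1-C3 forms between the methylene end of the diene and the ring carbon that carries chlorine, and C5-C4 forms between the diene carbon that carries the trifluoromethyl group and the neighbouring ring carbon. None has to break outright. Among the drawn double bonds, C1-C7 drops to a single bond, C8-C5 drops to a single bond and C3-C4 drops to a single bond, while C7-C8 rises to a double bond. The product carries a new six-membered ring, fused to the old one. As drawn, from left to right, this step is a Diels-Alder reaction. At the saddle point the reacting atoms form a ring of six atoms, and the transition state is exo.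

The saddle point and the minima on both sides were optimised at B3LYP-D3(BJ)/def2-SVP in the gas phase; each other level is a single point on those geometries. Three questions stand open. How high is the saddle point at the geometry's own level and at each other level? What reaction energy does each level give? By how much does each barrier differ from that of the geometry's own level?

The level is B3LYP-D3(BJ)/def2-SVP in the gas phase and the energies are given in electronic energy, unless something else is named; a barrier is counted from the separated molecules. The step carries a 14.3 kcal/mol barrier in electronic energy above the separated molecules at B3LYP-D3(BJ)/def2-SVP in the gas phase. Taking the other levels one functional after another, the first single point yields a 27.8 kcal/mol barrier in electronic energy above the separated molecules at B3LYP/6-31G(d)//B3LYP-D3(BJ)/def2-SVP in the gas phase. The second yields a 28.1 kcal/mol barrier in electronic energy above the separated molecules at B3LYP/def2-SVP//B3LYP-D3(BJ)/def2-SVP in the gas phase. The third comes out as a 20.2 kcal/mol barrier in electronic energy above the separated molecules at B3LYP-D3(BJ)/def2-TZVP//B3LYP-D3(BJ)/def2-SVP in the gas phase. The fourth comes out as a 16.7 kcal/mol barrier in electronic energy above the separated molecules at M06-2X/6-31G(d)//B3LYP-D3(BJ)/def2-SVP in the gas phase. The last single point yields a 21.7 kcal/mol barrier in electronic energy above the separated molecules at M06-2X/def2-TZVP//B3LYP-D3(BJ)/def2-SVP in the gas phase.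

Now the reaction energies, in the same order of levels. The geometry's own level returns a reaction energy of -43.1 kcal/mol in electronic energy between the separate, relaxed molecules of the two sides at B3LYP-D3(BJ)/def2-SVP in the gas phase. The first single point yields a reaction energy of -28.1 kcal/mol in electronic energy between the separate, relaxed molecules of the two sides at B3LYP/6-31G(d)//B3LYP-D3(BJ)/def2-SVP in the gas phase. The second yields a reaction energy of -29.9 kcal/mol in electronic energy between the separate, relaxed molecules of the two sides at B3LYP/def2-SVP//B3LYP-D3(BJ)/def2-SVP in the gas phase. The third comes out as a reaction energy of -31.7 kcal/mol in electronic energy between the separate, relaxed molecules of the two sides at B3LYP-D3(BJ)/def2-TZVP//B3LYP-D3(BJ)/def2-SVP in the gas phase. The fourth comes out as a reaction energy of -48.2 kcal/mol in electronic energy between the separate, relaxed molecules of the two sides at M06-2X/6-31G(d)//B3LYP-D3(BJ)/def2-SVP in the gas phase. The last single point yields a reaction energy of -40.2 kcal/mol in electronic energy between the separate, relaxed molecules of the two sides at M06-2X/def2-TZVP//B3LYP-D3(BJ)/def2-SVP in the gas phase.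

That leaves the third question, taken in the same order. For the first single point, in electronic energy in the gas phase, the change from B3LYP-D3(BJ)/def2-SVP to B3LYP/6-31G(d)//B3LYP-D3(BJ)/def2-SVP raises the barrier, counted from the separated molecules, by 13.5 kcal/mol. For the second, in electronic energy in the gas phase, the change from B3LYP-D3(BJ)/def2-SVP to B3LYP/def2-SVP//B3LYP-D3(BJ)/def2-SVP raises the barrier, counted from the separated molecules, by 13.9 kcal/mol. For the third, in electronic energy in the gas phase, the change from B3LYP-D3(BJ)/def2-SVP to B3LYP-D3(BJ)/def2-TZVP//B3LYP-D3(BJ)/def2-SVP raises the barrier, counted from the separated molecules, by 5.9 kcal/mol. For the fourth, in electronic energy in the gas phase, the change from B3LYP-D3(BJ)/def2-SVP to M06-2X/6-31G(d)//B3LYP-D3(BJ)/def2-SVP raises the barrier, counted from the separated molecules, by 2.4 kcal/mol. For the last, in electronic energy in the gas phase, the change from B3LYP-D3(BJ)/def2-SVP to M06-2X/def2-TZVP//B3LYP-D3(BJ)/def2-SVP raises the barrier, counted from the separated molecules, by 7.5 kcal/mol.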